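`COC(=O)[N-:5]/[N+:4](C)=[N:6]/C.C/[CH:9]=[CH:1]\C>>COC(=O)[N:5]1[N:4](C)[N:6](C)[C@H:9](C)[C@@H:1]1C`

`C/[N:6]=[N+:4](\C)[N-:5]C(=O)C(F)(F)F.C/[CH:9]=[CH:1]\C>>C[N:6]1[N:4](C)[N:5](C(=O)C(F)(F)F)[C@@H:1](C)[C@H:9]1C`

Each of the two reactions drawn here, read from left to right, is a 1,3-dipolar cycloaddition of an azimine to an alkene.

The methoxycarbonyl member and the trifluoroacetyl member have the same alkene and the same chain of reacting atoms. The alkene is a chain of four carbons with its double bond between C9 and C1, a methyl group on each of these two atoms, and the two methyl groups cis. The azimine is a chain of three nitrogens: N6, N4 and N5. As drawn, N6 carries a methyl group and is double-bonded to N4. N4 carries a methyl group and the formal positive charge. N5 carries the formal negative charge and is singly bonded to N4.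

Two bonds form in each reaction: N6-C9 and N5-C1. In the same step N6-N4 drops to a single bond and C9-C1 drops to a single bond.

The one group that is changed stands on N5: a methoxycarbonyl group in the methoxycarbonyl member, a trifluoroacetyl group in the trifluoroacetyl member. Each is joined to N5 through its carbonyl carbon. N5 is an atom that gains a bond, N5-C1, and the changed group sits directly on it.

Each product is a saturated ring of five atoms, N5, N4, N6, C9 and C1, with no formal charges. A methyl group stands on each of N4, N6, C9 and C1, and the changed group stays on N5.

Both members' barriers are counted from the separated molecules; no structure is optimised anew for the other kind of energy: geometries and harmonic frequencies are those of B3LYP-D3(BJ)/def2-SVP; which barrier is the lower is said only for gaps over 1.0 kcal/mol; the level and the medium stay the same throughout: B3LYP-D3(BJ)/def2-SVP, in the gas phase; for the free energies every molecule counts as an ideal gas at 1 atm and 298.15 K; two freely moving molecules have become one body at the saddle point, which trades translation and rotation for vibration, and the free energy counts this trade where the electronic energy does not.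

In electronic energy the barrier is 4.1 kcal/mol for the methoxycarbonyl member and 4.4 kcal/mol for the trifluoroacetyl member; with 0.3 kcal/mol between the two, the barriers are too close to call.

The methoxycarbonyl member comes to a barrier of 18.9 kcal/mol in free energy, the trifluoroacetyl member to one of 20.6 kcal/mol; the methoxycarbonyl member's is the lower by 1.7 kcal/mol.

The barriers move by +14.8 kcal/mol for the methoxycarbonyl member and by +16.2 kcal/mol for the trifluoroacetyl member between electronic energy and free energy; the gap, the trifluoroacetyl member's barrier less the methoxycarbonyl member's, goes from +0.3 kcal/mol to +1.7 kcal/mol: a move of 1.4 kcal/mol.

Across 189 counted pairs of 162 reactions in this class, by size, the median move is 15.6 kcal/mol for a barrier and 0.5 kcal/mol for a gap, and eight gaps of ten move by 1.0 kcal/mol or less; 117 of the pairs have a gap that is called in electronic energy: in free energy the order is kept in 98 of these, turned round in none and too close to call in 19; this pair is one of those counted.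

Should a further pair of this class come up, what the gap is in electronic energy serves as the estimate in free energy, and 1.0 kcal/mol is what eight of ten keep within; against a gap's 0.5 kcal/mol, a barrier's own median move is 15.6 kcal/mol: twice as much or more; these numbers leave aside how near the harmonic treatment comes to the truth.

For this pair the gap's move is 1.4 kcal/mol: beyond the 1.0 kcal/mol of eight in ten; the order of the two is too close to call in electronic energy and called in free energy, with the methoxycarbonyl member the lower.

How often such an estimate holds was counted on some computed cases of the class; for further cases it may hold less often.

Outside that comparison, on the same geometries, the more reliable ωB97M-V/def2-TZVP gives electronic barriers of 11.1 kcal/mol for the methoxycarbonyl member and 12.5 kcal/mol for the trifluoroacetyl member. By those values the methoxycarbonyl member has the lower barrier.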